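The bonds to make and break can be read from `C[Si:1](C)(C)[C:8](c1ccc(Cl)cc1)=[O:7]>>C[Si:1](C)(C)[O:7][C:8]c1ccc(Cl)cc1`: Si1-O7 forms and Si1-C8 breaks.

As drawn, from left to right, this step is a 1,2-shift of silicon from carbon to oxygen in an acylsilane.

What is the starting molecule? It is `C[Si:1](C)(C)[C:8](=[O:7])c1ccc(Cl)cc1`, in which the carbonyl carbon C8 has three partners: O7 by a double bond, Si1 by a single bond, and a benzene ring by a single bond. Si1 bears three methyl groups, and the ring carries a chlorine atom para to C8.

What becomes of the carbonyl group? C8-O7 drops to a single bond.

What is the product? It is `C[Si:1](C)(C)[O:7][C:8]c1ccc(Cl)cc1`, a neutral molecule as drawn, with no formal charge on any atom. O7 stands between Si1 and C8, joined to each by a single bond. C8 carries no hydrogen. It is a carbene carbon, with two partners as drawn: O7 and the ring.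

The barriers told here are electronic energies, all at B3LYP-D3(BJ)/def2-SVP; every barrier is taken from the reactant at its lowest located minimum; a solvent model enters by single points alone, on the geometries optimised in the gas phase.

For this step a barrier of 35.2 kcal/mol in the gas phase stands beside one of 36.2 kcal/mol in a conductor-like polarizable continuum model of toluene, a shift of +1.0 kcal/mol with the change of medium.

Looking at all 105 counted steps of this class, eight of ten shifts lie from +0.1 kcal/mol to +0.9 kcal/mol, around a median of +0.5 kcal/mol; this step belongs to those counted and lies above that span.

With a further step of the class in view, the barrier in the gas phase plus 0.5 kcal/mol serves as the estimate of the one in the conductor-like model of toluene, plus or minus 0.4 kcal/mol (so far does the span reach from its median); the margin speaks of the shift alone and leaves open whether the continuum model is right; more than half of the median shift is margin here (0.4 kcal/mol of 0.5 kcal/mol): the direction carries to a further step, the size much less so.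

Carried out on this step, the rule gives 35.2 kcal/mol plus 0.5 kcal/mol, that is 35.7 kcal/mol; in the conductor-like model of toluene the calculation finds 36.2 kcal/mol; the two lie 0.5 kcal/mol apart, outside the margin; the barrier in the gas phase, left as it is, lies 1.0 kcal/mol from the value computed in the conductor-like model of toluene.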